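How high is the barrier of this step, when one saddle point can be quoted as several different numbers?

Look at the drawing: `COC[C:3](=[O:2])[C:6](C)=[C:5](C)[CH3:1]>>COC/[C:3]([OH:2])=[C:6](\C)[C:5](C)=[CH2:1]`. C3 is a carbonyl carbon, double-bonded to O2, and it carries a methoxymethyl group. Beside it stands C6, which bears a methyl group and is double-bonded to C5. C5 bears a methyl group of its own and also the methyl carbon C1, which holds H1. On the right, the former H1 is bonded to O2. The H1-O2 bond forms and the H1-C1 bond breaks. C1-C5 rises to a double bond, C5-C6 drops to a single bond, C6-C3 rises to a double bond, and C3-O2 drops to a single bond.

The step drawn here, read from left to right, is a [1,5] sigmatropic shift of hydrogen from a methyl group, cis to the carbonyl group, to the oxygen of an enone or enal, giving a dienol.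

How high does the saddle point stand above the reactant? What becomes of that figure as the kind of energy changes, and as the starting point of the count moves? And where does the step end?

One convention comes in here: unless something else is named, barriers are counted from the reactant at its lowest located minimum and given in electronic energy, in the gas phase, at ωB97M-V/def2-TZVP//B3LYP-D3(BJ)/def2-SVP. The calculation gives a barrier of 29.5 kcal/mol at ωB97M-V/def2-TZVP//B3LYP-D3(BJ)/def2-SVP in the gas phase, in electronic energy, above the reactant at its lowest located minimum. Zero-point energy brings us to a barrier of 26.6 kcal/mol at ωB97M-V/def2-TZVP//B3LYP-D3(BJ)/def2-SVP in the gas phase, in electronic energy with zero-point energy, above the reactant at its lowest located minimum. Next along the line stands a barrier of 25.9 kcal/mol at ωB97M-V/def2-TZVP//B3LYP-D3(BJ)/def2-SVP in the gas phase, in enthalpy, above the reactant at its lowest located minimum.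

The next quantity is the difference between the saddle point and the reactant that fixes the rate of a step at a given temperature. That quantity comes out as a barrier of 27.9 kcal/mol at ωB97M-V/def2-TZVP//B3LYP-D3(BJ)/def2-SVP in the gas phase, in free energy (harmonic, 1 atm), above the reactant at its lowest located minimum. The treatment of the low modes brings a barrier of 27.6 kcal/mol at ωB97M-V/def2-TZVP//B3LYP-D3(BJ)/def2-SVP in the gas phase, in free energy (low modes after Grimme, 1 atm), above the reactant at its lowest located minimum. The standard state comes next, and the harmonic form there is a barrier of 27.9 kcal/mol at ωB97M-V/def2-TZVP//B3LYP-D3(BJ)/def2-SVP in the gas phase, in free energy (harmonic, 1 M), above the reactant at its lowest located minimum. Its counterpart with treated low modes is a barrier of 27.6 kcal/mol at ωB97M-V/def2-TZVP//B3LYP-D3(BJ)/def2-SVP in the gas phase, in free energy (low modes after Grimme, 1 M), above the reactant at its lowest located minimum.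

From where is all this counted? Every figure so far starts at the reactant's lowest minimum. The minimum at the reactant end of the path is a starting point of its own. That count comes to a barrier of 29.8 kcal/mol at ωB97M-V/def2-TZVP//B3LYP-D3(BJ)/def2-SVP in the gas phase, in electronic energy, above the minimum at the reactant end of the path.

Where does the step lead? The step has a reaction energy of 9.7 kcal/mol at ωB97M-V/def2-TZVP//B3LYP-D3(BJ)/def2-SVP in the gas phase, in electronic energy, between the minima at the two ends of the path. The step also shows a reaction energy of 10.4 kcal/mol at B3LYP-D3(BJ)/def2-SVP in the gas phase, in electronic energy, between the minima at the two ends of the path.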